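`CO[C@H:7]([CH:5]=[CH2:1])[O:6][C:2](N(C)C)=[CH2:8]`

You have a methoxy group on C7 and a dimethylamino group on C2 in the reaction as drawn: `CO[C@H:7]([CH:5]=[CH2:1])[O:6][C:2](N(C)C)=[CH2:8]>>CO/[CH:7]=[CH:5]\[CH2:1][CH2:8][C:2](N(C)C)=[O:6]`. The step drawn here, read from left to right, is a Claisen-type [3,3]-sigmatropic rearrangement of an allyl vinyl or allyl aryl ether, sulfide or amine.

What is the reactant? It is an open-chain molecule in which O6 links two carbons, C7 and C2. C7 is a stereocentre: it carries one hydrogen, the methoxy group, O6 and C5. C5 carries one hydrogen and is double-bonded to C1, a methylene end. C2 carries the dimethylamino group and O6, and it is double-bonded to C8, a second methylene end. Neither side of the reaction holds a ring as drawn.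

Which bonds change? Count six: one forms, one breaks, and four change their order. C8-C1 forms, joining the two methylene ends. O6-C7 breaks. C2-O6 rises to a double bond, and C7-C5 rises to a double bond. C8-C2 drops to a single bond, and C5-C1 drops to a single bond. And at the saddle point? There, in the calculation, the reacting atoms C1, C5, C7, O6, C2 and C8 form a ring of six atoms, in a boat shape.

What is new in the product? C1 and C8 are now two methylene groups joined to each other, and they link C5 to C2. C2 bears O6 as a carbonyl oxygen, so the nitrogen now belongs to a dimethylamide group. C7 is no longer a stereocentre: it bears the methoxy group on the new C7-C5 double bond, with C1 on the same side as that group as drawn.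

The geometries come from B3LYP-D3(BJ)/def2-SVP; the barriers, electronic energies in the gas phase, count from the reactant at its lowest located minimum. At M06-2X/def2-TZVP this step's barrier is 25.8 kcal/mol, at ωB97M-V/def2-TZVP 24.7 kcal/mol: a move by -1.1 kcal/mol. That move has a median of -1.1 kcal/mol in its class (2,091 steps computed alike) and runs from -1.6 kcal/mol to -0.2 kcal/mol in eight of ten: this step lies inside that span. The barrier at M06-2X/def2-TZVP with the class's median added came within 0.9 kcal/mol of the barrier at ωB97M-V/def2-TZVP in eight of ten or more of these steps: allow for as much on a next step of the class. For this step the sum is 24.7 kcal/mol and the barrier at ωB97M-V/def2-TZVP 24.7 kcal/mol: 0.0 kcal/mol apart, within the allowance.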